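`C=C1[C-:9](N)[C:6](=[CH2:5])[N+:8]1(C)N`

How high is the barrier for breaking N8-C6 in `C=C1[C-:9](N)[C:6](=[CH2:5])[N+:8]1(C)N>>C=C([C:9](N)=[C:6]=[CH2:5])[N:8](C)N`, and how much does the answer depend on the kind of calculation?

What changes in this step is this: a carbon-nitrogen bond breaks and a carbon-carbon single bond becomes a double bond; the class of this step holds steps that start from one molecule, taken from a public data set and computed anew, that share one pattern of such changes with it. For the class it counts which bonds change and which of them share an atom, nothing else in the molecule; no member has more than 10 non-hydrogen atoms.

Let us start at the bonds. N8-C6 breaks and C6-C9 rises to a double bond, and no bond forms between atoms that were apart. The reactant is a four-membered ring with two opposite formal charges. Its ring atoms are N8, C6, C9 and one unlabelled carbon. N8 is drawn with the positive charge and bears a methyl group and an amino group. C9 is drawn with the negative charge and bears a second amino group. C6 stands between N8 and C9 and carries C5, a methylene end, by a double bond. The unlabelled carbon stands between C9 and N8 on the other side of the ring and carries a second methylene group. The product is an open chain without formal charges, and what is new in it is an allene: C9, C6 and C5 in a row, joined by two double bonds. C6 now bears C9 and C5 alone, C9 bears its amino group and the unlabelled carbon, and N8 is a neutral amine nitrogen bearing the methyl group, the amino group and that same carbon.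

Both barriers are electronic energies in the gas phase, counted from the minimum at the reactant end of the path, on geometries from B3LYP-D3(BJ)/def2-SVP. The barrier of this step: 8.5 kcal/mol at B3LYP-D3(BJ)/def2-SVP; 11.6 kcal/mol at ωB97M-V/def2-TZVP; the move, +3.1 kcal/mol. For that change the class's median is +2.2 kcal/mol over 87 steps computed alike; eight of ten lie between +0.6 kcal/mol and +4.3 kcal/mol; this step lies inside that span. The barrier at ωB97M-V/def2-TZVP of a next step computed alike is estimated by its barrier at B3LYP-D3(BJ)/def2-SVP with the class's median added, give or take 2.1 kcal/mol: the sum lay that near in eight of ten or more of the steps counted. Left as it stands, this step's 8.5 kcal/mol at B3LYP-D3(BJ)/def2-SVP lies 3.1 kcal/mol from its barrier at ωB97M-V/def2-TZVP; the class's median added gives a sum of 10.7 kcal/mol, 0.9 kcal/mol away: within the allowance. This step is itself among the 87 steps counted.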